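Take the reaction as drawn, and begin with what sits on the reacting atoms: `O=[C:3]=[CH:8]Cl.O=[C:7]=[CH:5]C(F)(F)F>>O=[C:3]1[C@H:8](Cl)[C:7](=O)[C@H:5]1C(F)(F)F`. As drawn, from left to right, this step is a [2+2] cycloaddition of two ketenes to a cyclobutane-1,3-dione. What is each molecule? `O=[C:3]=[CH:8]Cl` is a ketene: its central carbon C3 bears the oxygen, and its end carbon C8 bears one chlorine and one hydrogen. `O=[C:7]=[CH:5]C(F)(F)F` is a ketene too: its central carbon C7 bears the oxygen, and its end carbon C5 bears one hydrogen and the trifluoromethyl group. Which bonds change? Two bonds form, each joining the end carbon of one ketene to the central carbon of the other: C8-C7 and C3-C5. In the drawing, C8-C3 and C5-C7 each drop to a single bond. What is new in the product, `O=[C:3]1[C@H:8](Cl)[C:7](=O)[C@H:5]1C(F)(F)F`? It has a four-membered carbon ring in which C3 and C7 are ketone carbons, and C8 and C5 are stereocentres as drawn. Gas phase, electronic energies, barriers from the separated molecules; the geometries come from B3LYP-D3(BJ)/def2-SVP. The barrier of this step: 21.4 kcal/mol at M06-2X/def2-TZVP; 20.2 kcal/mol at ωB97M-V/def2-TZVP; the move, -1.2 kcal/mol. In its class the 51 steps computed alike have a median move of -0.4 kcal/mol; eight of ten of those steps lie between -1.4 kcal/mol and +0.1 kcal/mol: this step lies inside that span. Little comes from the class's median move, -0.4 kcal/mol, so look to the allowance; the ωB97M-V/def2-TZVP barrier of a next step computed alike is estimated from its M06-2X/def2-TZVP barrier by adding the class's median, and 1.0 kcal/mol is the allowance: no fewer than eight of ten counted steps lay within the allowance. By themselves this step's two barriers differ by 1.2 kcal/mol; once the median is added the distance is 0.8 kcal/mol (the sum: 21.0 kcal/mol): within the allowance. None of the 51 steps counted is this step.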